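I start with the molecule itself, `C[CH2:1][NH:2][CH:3](O)[CH2:8]O`. N2 sits in the middle. On one side it carries C1, which holds H1 and a methyl group. On the other side it carries C3, which holds a hydroxyl group and is bonded to C8, a methylene carbon with a hydroxyl group of its own.

Now the products, `C/[CH:1]=[NH+:2]/[CH-:3]O` and `O[CH3:8]`. C8 has left with its oxygen, and it now carries the former H1. So I can name the events. C3-C8 breaks. C1-H1 breaks. C8-H1 forms. One molecule goes in and two come out. What stays is a chain of C1, N2 and C3, drawn with a double bond from C1 to N2, a positive charge on N2 and a negative charge on C3.

I want a barrier, and I have nothing computed for this case yet. What can a set of related reactions tell me? What defines that set?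

The members of the class share this much: C8-H1 forms, C3-C8 and C1-H1 break, and C3-N2 changes its bond order, from one reactant molecule, in the RGD1 data set, computed anew at B3LYP-D3(BJ)/def2-SVP. Nothing else is shared by rule. The numbers of the class are counted over 43 of the reactions of this class from the RGD1 data set that we have computed anew, each with a path of our own that joins its two ends.

I fix the convention now: unless something else is named, an energy here is an electronic energy at ωB97M-V/def2-TZVP on geometries from B3LYP-D3(BJ)/def2-SVP in the gas phase, and a barrier is counted from the minimum at the reactant end of the path.

Where does the class lie? The count over these reactions gives a median barrier of the class of 83.9 kcal/mol in electronic energy above the minimum at the reactant end of the path. That is my anchor. It is a median, and it describes the set. How wide is the upper side? There I find a 90th-percentile barrier of the class of 90.5 kcal/mol.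

Next, the card's number for my own reaction. Here the class card's estimate of 84.1 kcal/mol for the barrier in electronic energy above the minimum at the reactant end of the path at ωB97M-V/def2-TZVP//B3LYP-D3(BJ)/def2-SVP in the gas phase, made without this reaction, came out 0.9 kcal/mol too high. How well does this way of estimating do over the set? The test gives a mean absolute error of 5.2 kcal/mol for the card's own estimate of the barrier in electronic energy (the median of the other members), each member left out in turn.

Now the case itself. How high is the climb from `CCNC(O)CO`? The calculation finds an 83.2 kcal/mol barrier in electronic energy above the minimum at the reactant end of the path at ωB97M-V/def2-TZVP//B3LYP-D3(BJ)/def2-SVP in the gas phase. And where do the two fragments end up? The path closes with a reaction energy of 57.9 kcal/mol in electronic energy between the minima at the two ends of the path at ωB97M-V/def2-TZVP//B3LYP-D3(BJ)/def2-SVP in the gas phase.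

The lengths remain. I take the class as my frame. Its transition states show a median C1-H1 length of 1.36 Å at the transition states of the class and a 90th-percentile C1-H1 length of 1.51 Å. For the other two bonds I have one edge apiece, namely a 10th-percentile C8-H1 length of 1.31 Å and a 90th-percentile C3-C8 length of 2.70 Å.

I go bond by bond through my own reaction. I take the carbon-carbon bond: the class card's estimate of 2.60 Å for C3-C8 at the transition state, made without this reaction, came out 0.01 Å too short. The optimised saddle point has C3-C8 at 2.61 Å at the transition state.

Then the bond that H1 leaves: the class card's estimate of 1.35 Å for C1-H1 at the transition state, made without this reaction, came out 0.02 Å too short. The computed structure shows C1-H1 at 1.37 Å at the transition state.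

Then the bond that H1 makes: the class card's estimate of 1.47 Å for C8-H1 at the transition state, made without this reaction, came out 0.01 Å too short. The saddle point itself has C8-H1 at 1.48 Å at the transition state.

How far along is the carbon-carbon bond compared with the hydrogen's move? To speak of progress I need a measure: the bond orders are of Wiberg's kind, in the IAO basis, at B3LYP-D3(BJ)/def2-SVP. By that measure, at the transition state, C3-C8 is further along than C8-H1. Likewise, at the transition state, C1-H1 is less advanced than C3-C8. And where on the path does the saddle point lie? As for its place, the transition state is central.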